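In `C/C=[C:7](O)\[C:5](=[C:9](\C)N)[NH2:8]` the amino group of N8 and the double bond to C9 sit on C5, a hydroxyl group and a double bond to an ethylidene unit sit on C7, and C9 carries a methyl group and a second amino group. The step leads to `C/C=[C:7](/O)[C:9](C)(N)[C-:5]=[NH2+:8]`. Sorted by what happens to the bonds, this step stands with steps that start from one molecule, from a public data set, recomputed at one level, in which likewise a carbon-carbon bond forms, a carbon-carbon bond breaks, a carbon-nitrogen single bond becomes a double bond and a carbon-carbon double bond becomes a single bond. The class takes in which changing bonds share an atom and leaves out all else in a structure; in size the members go up to 10 non-hydrogen atoms.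

Which carbon skeleton does the step start from, and what becomes of it? In the reactant the chain runs from C7 through C5 to C9, with C5 in the middle. C7-C9 forms and C7-C5 breaks in the same step, so C7 passes from C5 to its neighbour C9.

What changes between C5 and its remaining partners? C5-C9 drops to a single bond, and C5-N8 rises to a double bond.

What is new in the product? C9 now bears four substituents: C7, C5, the methyl group and its amino group. C5 has only two neighbours, C9 and N8, and bears a formal negative charge. N8 bears the formal positive charge and two hydrogens.

Which atoms make up the ring of this step? At the saddle point three of the four labelled atoms, C5, C7 and C9, form a ring, and N8 lies outside it.

B3LYP-D3(BJ)/def2-SVP for energies, geometries and harmonic frequencies alike, an ideal gas at 298.15 K and 1 atm; in this class one molecule passes through the saddle point, and barriers count from the minimum at the reactant end of the path. To reach a free energy of activation the electronic barrier is corrected for zero-point energy, for thermal enthalpy and, through minus the temperature times its change, for entropy. This step has an electronic barrier of 59.5 kcal/mol; in free energy it stands at 59.0 kcal/mol: a correction of -0.5 kcal/mol. In the 110 steps counted for this class the median correction is -1.6 kcal/mol, four in five from -2.5 kcal/mol to -0.8 kcal/mol; this step's correction lies over that range. For a further step of the class: its electronic barrier less 1.6 kcal/mol, margin 0.9 kcal/mol: enough in at least four of five counted steps. Checked on this step itself: 57.9 kcal/mol from the rule, 59.0 kcal/mol from the calculation, a distance of 1.1 kcal/mol, outside the margin.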